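`FC(F)[C:1]1=[CH:8][CH:6]=[CH:9][CH2:4][S:7]1>>FC(F)[C:1](/[CH:8]=[CH:6]\[CH:9]=[CH2:4])=[S:7]`

`COC(=O)[C:1]1=[CH:8][CH:6]=[CH:9][CH2:4][S:7]1>>COC(=O)[C:1](/[CH:8]=[CH:6]\[CH:9]=[CH2:4])=[S:7]`

Read from left to right, both reactions drawn here are of one class: each is a six-electron ring opening of a 2H-thiopyran, in which the bond from sulfur to the saturated ring carbon breaks, to an open-chain thiocarbonyl compound with a cis middle double bond.

Both the difluoromethyl member and the methoxycarbonyl member start from a six-membered ring of one sulfur and five carbons. Going round the ring from sulfur, S7 is bonded to C4, the saturated methylene carbon. C4 is singly bonded to C9, C9 is double bonded to C6, C6 is singly bonded to C8, C8 is double bonded to C1, and C1 closes the ring back to S7. In both members S7-C4 breaks and no new bond forms between atoms that were apart. S7-C1 rises to a double bond, and this is the thiocarbonyl group of the product. C4-C9 rises to a double bond, and so does C6-C8. C9-C6 drops to a single bond, and C8-C1 drops to a single bond. The one group that is changed sits on C1: difluoromethyl in one member, methoxycarbonyl in the other. C1 is bonded to S7, which puts the group one atom away from the bond that breaks, on a carbon that stays bonded to sulfur. Each product is an open chain with C4 as a methylene end, and C1 carries S7 and the changed group.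

Gaps of 1.0 kcal/mol or less are left uncalled; each structure is optimised at B3LYP-D3(BJ)/def2-SVP, and the harmonic frequencies are computed on it at the same level; both members' barriers are counted from the reactant at its lowest located minimum; the level B3LYP-D3(BJ)/def2-SVP and the gas phase hold for every barrier here; the zero-point-corrected energy is the electronic energy plus the zero-point energy of the harmonic vibrations.

In electronic energy, the difluoromethyl member has a barrier of 25.5 kcal/mol and the methoxycarbonyl member one of 28.5 kcal/mol: the difluoromethyl member has the lower one, by 3.0 kcal/mol.

The difluoromethyl member comes to a barrier of 24.2 kcal/mol in the zero-point-corrected energy, the methoxycarbonyl member to one of 27.1 kcal/mol: the two lie 2.9 kcal/mol apart, and the difluoromethyl member has the lower barrier.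

Going from electronic energy to the zero-point-corrected energy, the barrier of the difluoromethyl member moves by -1.3 kcal/mol, that of the methoxycarbonyl member by -1.4 kcal/mol; the methoxycarbonyl member's barrier less the difluoromethyl member's makes a gap of +3.0 kcal/mol before the change and of +2.9 kcal/mol after, a move of 0.1 kcal/mol.

Taking the counted pairs of the class together, 263 pairs of 242 reactions, the same change of the kind of energy moves a barrier by 1.3 kcal/mol in the median and a pair's gap by 0.1 kcal/mol, sizes without sign; eight of ten gaps move by 0.2 kcal/mol or less; where the gap is called in electronic energy, in 160 pairs, the order holds in the zero-point-corrected energy in 158, turns in none and is too close to call in 2; this pair is one of those counted.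

Should a further pair of this class come up, the gap in the zero-point-corrected energy is usually found within 0.2 kcal/mol of the gap in electronic energy; the barriers themselves move at least twice as far: 1.3 kcal/mol in the median against 0.1 kcal/mol; the 0.2 kcal/mol comes from the spread of the gaps' moves and holds nothing of the error of the harmonic treatment.

Here the gap moves by 0.1 kcal/mol and so lies within the 0.2 kcal/mol that eight of ten keep; the pair's order holds: the difluoromethyl member has the lower barrier in electronic energy and in the zero-point-corrected energy.

How often such an estimate holds was counted on some computed cases of the class; for further cases it may hold less often.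

With the geometries unchanged, a better level, ωB97M-V/def2-TZVP, gives electronic barriers of 33.1 kcal/mol for the difluoromethyl member and 35.8 kcal/mol for the methoxycarbonyl member.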